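`COC[c:7]1[n:5][n:11][cH:8][n:3][n:4]1.[CH:1]#[CH:9]`

Notes on one cycloaddition, starting from the drawing. The six-membered ring holds four nitrogens and two carbons. C7 carries the methoxymethyl group and C8 carries a hydrogen, and the two carbons stand opposite each other. N4 and N5 flank C7, while N3 and N11 flank C8. The partner is acetylene, with one hydrogen on each of C1 and C9. The step as drawn: `COC[c:7]1[n:5][n:11][cH:8][n:3][n:4]1.[CH:1]#[CH:9]>>COC[C@:7]12[N:5]=[N:11][C@H:8]([N:3]=[N:4]1)[CH:9]=[CH:1]2`.

As drawn, from left to right, this step is a Diels-Alder reaction of an azine with an alkyne.

Two bonds form, C7-C1 and C8-C9. In the product N4-N3 and N5-N11 are drawn as double bonds, and C1-C9 is drawn as a double bond too. Every atom of both partners stays in the product.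

The forecaster reasoned that the methoxymethyl group would do little electronically. It thought the ring would remain a strongly electron-poor diene with a low-lying unoccupied orbital. The forecaster judged acetylene a poor partner with no donating substituent to raise its occupied orbital. It expected the linear alkyne to pay for bending at the transition state. The forecaster concluded that the electron-poor ring should still keep the barrier below what an unactivated pair would need.

For the overall energy, the forecaster reasoned that two strong sigma bonds would form while the alkyne would give up one pi bond. It thought the penalty for giving up the stabilisation of the ring would be small. It expected the bicyclic framework to trim the gain. The forecaster concluded that the step should be clearly downhill.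

How high is the climb? Unless something else is named, an energy here is an electronic energy at ωB97M-V/def2-TZVP on geometries from B3LYP-D3(BJ)/def2-SVP in the gas phase and a barrier is counted from the separated molecules. The calculation arrives at a barrier that comes to 14.7 kcal/mol in electronic energy above the separated molecules at ωB97M-V/def2-TZVP//B3LYP-D3(BJ)/def2-SVP in the gas phase. The blind forecast of 22.0 kcal/mol for the barrier in electronic energy above the separated molecules at ωB97M-V/def2-TZVP//B3LYP-D3(BJ)/def2-SVP in the gas phase came out 7.3 kcal/mol too high.

Now the same geometries under other levels: the barrier in electronic energy above the separated molecules in the gas phase, always with the saddle point and the minima on both sides as optimised at B3LYP-D3(BJ)/def2-SVP, comes to 9.6 kcal/mol at B3LYP-D3(BJ)/def2-SVP, 13.4 kcal/mol at B3LYP-D3(BJ)/def2-TZVP, 14.1 kcal/mol at M06-2X/def2-TZVP, 16.9 kcal/mol at ωB97X-D/def2-TZVP and 14.7 kcal/mol at ωB97M-V/def2-TZVP. Each shift starts from the level of the geometries. One comparison: in electronic energy in the gas phase, the change from B3LYP-D3(BJ)/def2-SVP to B3LYP-D3(BJ)/def2-TZVP//B3LYP-D3(BJ)/def2-SVP raises the barrier, counted from the separated molecules, by 3.8 kcal/mol. Next, in electronic energy in the gas phase, the change from B3LYP-D3(BJ)/def2-SVP to M06-2X/def2-TZVP//B3LYP-D3(BJ)/def2-SVP raises the barrier, counted from the separated molecules, by 4.5 kcal/mol. Then, in electronic energy in the gas phase, the change from B3LYP-D3(BJ)/def2-SVP to ωB97X-D/def2-TZVP//B3LYP-D3(BJ)/def2-SVP raises the barrier, counted from the separated molecules, by 7.3 kcal/mol.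

Where does the step lead? The path ends at a reaction energy that comes to -38.8 kcal/mol in electronic energy between the minima at the two ends of the path at ωB97M-V/def2-TZVP//B3LYP-D3(BJ)/def2-SVP in the gas phase. The geometry level has a reaction energy that comes to -37.7 kcal/mol in electronic energy between the minima at the two ends of the path at B3LYP-D3(BJ)/def2-SVP in the gas phase. The calculation also yields a reaction energy that comes to -43.5 kcal/mol in electronic energy between the separate, relaxed molecules of the two sides at ωB97M-V/def2-TZVP//B3LYP-D3(BJ)/def2-SVP in the gas phase. The blind forecast of -31.0 kcal/mol for the reaction energy in electronic energy between the separate, relaxed molecules of the two sides at ωB97M-V/def2-TZVP//B3LYP-D3(BJ)/def2-SVP in the gas phase came out 12.5 kcal/mol too high.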